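What does the step `C[C:4](C)([NH2:5])[C@H:8](N)[CH:2]=O>>C[C:4](C)=[CH:8]N.O=[CH:2][NH2:5]` do to a chain in which C4 carries two methyl groups and an amino group, while its neighbour C8 carries a second amino group, a hydrogen and the formyl group?

This step is classed by the bonds that change in it: a carbon-nitrogen bond forms, a carbon-carbon bond breaks, a carbon-nitrogen bond breaks and a carbon-carbon single bond becomes a double bond; the other members are steps that start from one molecule, taken from two public data sets and computed anew, that share this pattern. Of a structure only the changing bonds, and which of them have an atom in common, decide on membership; 10 non-hydrogen atoms is the largest member's size.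

The reactant, `C[C:4](C)([NH2:5])[C@H:8](N)[CH:2]=O`, is one open-chain amino aldehyde with a stereocentre at C8, and C4 bears no hydrogen. Its amino nitrogen N5 stands on C4 and the formyl carbon C2 stands on C8, with the C4-C8 bond between them. N5 and C2 share no bond in the drawing. In the step the bond N5-C2 forms, at the carbon that carries the oxygen. C4-N5 breaks, which takes N5 off C4, and C8-C2 breaks, which takes C2 off C8. C4-C8 rises to a double bond. At the saddle point the reacting atoms C4, N5, C2 and C8 make up a ring of four atoms. The step yields two molecules. One is formamide, `[NH2:5][CH:2]=O`, in which C2 bears oxygen, hydrogen and N5, and N5 bears two hydrogens. The other is the enamine `C[C:4](C)=[CH:8]N`, in which C4 bears two methyl groups and the double bond to C8, and C8 bears hydrogen and the remaining amino group.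

B3LYP-D3(BJ)/def2-SVP, gas phase, for energies, geometries and harmonic frequencies alike; in this class one molecule passes through the saddle point, and both barriers count from the minimum at the reactant end of the path. Vibrations keep half a quantum each even at absolute zero: the zero-point energy; its change on the way to the saddle point goes into the barrier. -1.6 kcal/mol: that is the correction of this step, whose barrier is 49.5 kcal/mol in electronic energy and 47.9 kcal/mol with zero-point energy. 387 of this class's steps give a median correction of -2.6 kcal/mol; their middle four fifths span -3.4 kcal/mol to -1.6 kcal/mol; the step told here lies at the upper end of that range. Taking 2.6 kcal/mol off the electronic barrier of each of these steps gave the one with zero-point energy to within 1.0 kcal/mol in at least four cases in five: the margin to keep. Tried on this step: 49.5 kcal/mol with 2.6 kcal/mol taken off comes to 46.9 kcal/mol; the calculation gives 47.9 kcal/mol: 1.0 kcal/mol off, inside the margin.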